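What number do I quote as the barrier of `C[C:4]1(C)[C:1](=O)[CH:8]=[C:2]1c1ccccn1>>C[C:4](C)=[C:2](c1ccccn1)[CH:8]=[C:1]=O`?

Start with the bonds and read them off the labels. C1-C4 breaks. C1-C8 rises to a double bond, C2-C4 rises to a double bond, and C8-C2 drops to a single bond. In the reactant, C1, C8, C2 and C4 make up a four-membered ring, with the carbonyl oxygen on C1, two methyl groups on C4 and the pyridine ring on C2. Breaking C1-C4 opens that ring. In the product, C1 carries double bonds to C8 and to its oxygen, and C4 keeps its two methyl groups.

The step drawn here, read from left to right, is an electrocyclic ring opening of a cyclobutenone to a vinylketene.

Your question now divides into several smaller ones. How high does the saddle point stand above the reactant? What becomes of that height as we move from one kind of energy to the next? And where does the path end?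

We need a convention before any number: barriers are counted from the reactant at its lowest located minimum; unless something else is named they are given in electronic energy, in the gas phase, at ωB97M-V/def2-TZVP//B3LYP-D3(BJ)/def2-SVP. On that footing, the step has a barrier of 32.3 kcal/mol in electronic energy above the reactant at its lowest located minimum at ωB97M-V/def2-TZVP//B3LYP-D3(BJ)/def2-SVP in the gas phase.

Now keep the same saddle point and the same reactant, and change only the kind of energy. Zero-point energy comes next, and the calculation places a barrier of 30.5 kcal/mol in electronic energy with zero-point energy above the reactant at its lowest located minimum at ωB97M-V/def2-TZVP//B3LYP-D3(BJ)/def2-SVP in the gas phase on the step. Enthalpy brings a barrier of 30.5 kcal/mol in enthalpy above the reactant at its lowest located minimum at ωB97M-V/def2-TZVP//B3LYP-D3(BJ)/def2-SVP in the gas phase. The harmonic free energy gives a barrier of 30.6 kcal/mol in free energy (harmonic, 1 atm) above the reactant at its lowest located minimum at ωB97M-V/def2-TZVP//B3LYP-D3(BJ)/def2-SVP in the gas phase. With the low modes treated separately, the step shows a barrier of 30.5 kcal/mol in free energy (low modes after Grimme, 1 atm) above the reactant at its lowest located minimum at ωB97M-V/def2-TZVP//B3LYP-D3(BJ)/def2-SVP in the gas phase.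

One choice remains for a free energy. A standard state fixes the concentration or pressure at which each species is taken when its free energy is stated, and for a dissolved species that reference is a fixed concentration. On a concentration basis, the harmonic treatment gives a barrier of 30.6 kcal/mol in free energy (harmonic, 1 M) above the reactant at its lowest located minimum at ωB97M-V/def2-TZVP//B3LYP-D3(BJ)/def2-SVP in the gas phase. The low-mode treatment on that basis gives a barrier of 30.5 kcal/mol in free energy (low modes after Grimme, 1 M) above the reactant at its lowest located minimum at ωB97M-V/def2-TZVP//B3LYP-D3(BJ)/def2-SVP in the gas phase.

So where does the path end? The step ends on a 4.0 kcal/mol reaction energy in electronic energy between the minima at the two ends of the path at ωB97M-V/def2-TZVP//B3LYP-D3(BJ)/def2-SVP in the gas phase. The two minima also show a 2.7 kcal/mol reaction energy in electronic energy between the minima at the two ends of the path at B3LYP-D3(BJ)/def2-SVP in the gas phase.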